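I start from the drawing: `COC(=O)[C:7](C)=[N+:4]=[N-:9].C[C:5]#[C:3]C=O>>COC(=O)[C@@:7]1(C)[N:4]=[N:9][C:3](C=O)=[C:5]1C`. The forecaster thought at once of a three-atom dipole meeting a two-atom partner. As drawn, from left to right, this step is a 1,3-dipolar cycloaddition of a diazo compound to an alkyne. Partner A is `COC(=O)[C:7](C)=[N+:4]=[N-:9]`, which bears N4, C7 and N9, and partner B is `C[C:5]#[C:3]C=O`, which bears C3 and C5.

I read the atoms myself. C7 carries a methyl group and the ester group, and it is bonded to N4. N4 is the middle atom of the chain, and N9 is its end. C5 carries a methyl group. C3 carries the aldehyde group. C5-C3 is triple as drawn. Two bonds must form: C7-C5 and N9-C3. C7-N4 drops to a single bond. The product ring has five atoms: C7, N4, N9, C3 and C5. C5-C3 is double in the product. That much is settled by the drawing.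

Now I follow the forecaster, one step at a time. The forecaster reasoned that C7 was the nucleophilic end of the diazo unit. It thought that the ester group dampened that nucleophilicity. It reasoned that the aldehyde on C3 made C5 the electrophilic site. The forecaster concluded that C7 with C5 was the matched pairing. The forecaster judged N9 to be weakly nucleophilic. It expected N9-C3 to be considerably longer than C7-C5 at the transition state. The forecaster guessed a distance for each of these two bonds. The forecaster reasoned that the ester and the aldehyde pulled in the same direction, and it concluded that there was no strong push-pull activation. The forecaster guessed a barrier from that. The forecaster argued that the dampened dipole should make the transition state somewhat more product-like, and it judged the transition state to be central.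

I go to the saddle point now and take the two forming bonds one at a time. The optimised structure has C7-C5 at 2.15 Å at the transition state. The forecast of 2.25 Å for C7-C5 turned out 0.10 Å too long, which counts as a hit. The other new bond shows N9-C3 at 2.33 Å. The forecast of 2.55 Å for N9-C3 turned out 0.22 Å too long. For scale, the path ends with C7-C5 at 1.50 Å at the product end of the path and N9-C3 at 1.43 Å.

Next I want the electrons. The charges are IAO charges and the bond orders are of Wiberg's kind, in the IAO basis, at B3LYP-D3(BJ)/def2-SVP. The bond order of N9-C3 at the transition state, 0.24, is smaller than that of C7-C5, 0.36. In the old framework I find a C7-N4 bond order of 1.20 at the transition state, a C5-C3 bond order of 2.37 and an N4-N9 bond order of 2.34. C7-C5 has made 36% of its change in bond order, and N9-C3 has made 22% of its change in bond order. On average the two forming bonds stand at 29% of their change in bond order. On the look of the transition state, the blind forecast that the transition state would be central does not hold: this is an early transition state. Along the path the bonds change in one stage. As for the sequence, along the path C7-C5 changes before N9-C3.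

Does charge move between the partners? Partner A has given up 0.15 e of charge at the transition state, and partner B has taken up 0.15 e of charge at the transition state. I check the frontier orbitals too. I note the HOMO of partner A at -6.4 eV at B3LYP-D3(BJ)/def2-SVP beside the LUMO of partner B at -1.8 eV at B3LYP-D3(BJ)/def2-SVP. The gap from the HOMO of partner A to the LUMO of partner B at B3LYP-D3(BJ)/def2-SVP, 4.6 eV, is smaller than the gap from the HOMO of partner B to the LUMO of partner A at B3LYP-D3(BJ)/def2-SVP, 5.6 eV.

Now the energies, and I take them in order. Energies are given in enthalpy at ωB97M-V/def2-TZVP//B3LYP-D3(BJ)/def2-SVP in the gas phase and a barrier is counted from the separated molecules, unless something else is named. The whole step comes out at a -48.5 kcal/mol reaction energy at ωB97M-V/def2-TZVP//B3LYP-D3(BJ)/def2-SVP in the gas phase, in enthalpy, between the separate, relaxed molecules of the two sides. Then the medium. Going from the gas phase to the SMD (solvation model based on density) continuum model of acetonitrile at B3LYP-D3(BJ)/def2-SVP, in electronic energy, moves the barrier, counted from the separated molecules, by 0.3 kcal/mol: the two values count as about the same. Going from the gas phase to the SMD (solvation model based on density) continuum model of toluene at B3LYP-D3(BJ)/def2-SVP, in electronic energy, moves the barrier, counted from the separated molecules, by 0.8 kcal/mol: the two values count as about the same. The climb itself remains, level by level. The barrier in enthalpy above the separated molecules in the gas phase, always with the saddle point and the minima on both sides as optimised at B3LYP-D3(BJ)/def2-SVP, comes to 12.0 kcal/mol at B3LYP-D3(BJ)/def2-SVP, 19.6 kcal/mol at B3LYP/6-31G(d), 10.7 kcal/mol at B3LYP-D3(BJ)/6-31G(d), 14.3 kcal/mol at M06-2X/6-31G(d) and 15.5 kcal/mol at ωB97M-V/def2-TZVP. The blind forecast of 18.0 kcal/mol for the barrier in enthalpy above the separated molecules at ωB97M-V/def2-TZVP//B3LYP-D3(BJ)/def2-SVP in the gas phase turned out 2.5 kcal/mol too high.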